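`FC(F)(F)[C:4]#[N+:9][O-:7].C1CC[C:8](=[S:2])C1`

A trifluoromethyl group sits on C4 of `FC(F)(F)[C:4]#[N+:9][O-:7]`; C4 is triply bonded to N9, which carries the formal positive charge and is singly bonded to O7, the bearer of the formal negative charge. In `C1CC[C:8](=[S:2])C1`, C8 is doubly bonded to S2 and flanked by two methylene groups of a five-membered carbon ring, and S2 is a terminal atom with no other partner. The product side is `FC(F)(F)[C:4]1=[N:9][O:7][C:8]2(CCCC2)[S:2]1`. As drawn, from left to right, this step is a 1,3-dipolar cycloaddition of a nitrile oxide to a thiocarbonyl group. Two bonds form: C4-S2 links the carbon bearing the trifluoromethyl group to sulfur, and O7-C8 links the terminal oxygen to the thiocarbonyl carbon. C4-N9 drops to a double bond, and S2-C8 drops to a single bond. In the product, C4, N9, O7, C8 and S2 make up a new five-membered ring. C8 holds four single bonds, to O7, S2 and two methylene carbons, and belongs to both five-membered rings as a spiro centre. N9 and O7 carry no formal charge on the product side. The geometries come from B3LYP-D3(BJ)/def2-SVP and stay the same at both levels; a reaction energy is the difference between the separate, relaxed molecules of the two sides; the comparison is of electronic energies in the gas phase. The reaction energy of this step is -48.7 kcal/mol at M06-2X/def2-TZVP, -51.2 kcal/mol at ωB97M-V/def2-TZVP, a shift of -2.5 kcal/mol. Among the 71 steps counted for this class, the same change of level shifts the reaction energy by -3.2 kcal/mol in the median, by -4.5 kcal/mol to -2.2 kcal/mol in eight of ten; among those counted, this step lies inside that span. For a further step of this class, its reaction energy at M06-2X/def2-TZVP less 3.2 kcal/mol stands for the one at ωB97M-V/def2-TZVP; 1.3 kcal/mol is the margin (how far that span reaches from its median); such a margin covers the move from one level to the other and says nothing of the error left at the second. On this step: -48.7 kcal/mol less 3.2 kcal/mol gives -51.9 kcal/mol; the value computed at ωB97M-V/def2-TZVP is -51.2 kcal/mol; the difference, 0.7 kcal/mol, is inside the margin.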